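On seeing the two structures, the forecaster thought of a cycloaddition in which a three-atom unit adds across a triple bond and both new bonds would form in a single event. The forecaster reasoned that the methoxy group should push electron density away from the carbon that bears it and onto the other alkyne carbon. It reasoned that the carbon end of the three-atom partner should be its electrophilic end, and that the nitrogen end should be its nucleophilic end. The forecaster judged the pairing at hand to be a mismatched one, so it expected a barrier somewhat above that of a matched pairing. It expected the barrier to stay within easy reach all the same, because the three-atom partner was thought to be very reactive. On the geometry, the forecaster argued that the mismatch should blunt the difference between the two forming bonds. The carbon-carbon contact was expected to be the tighter of the two, and the nitrogen-carbon contact was expected to be somewhat longer, because the forecaster pictured repulsion between two electron-rich ends. The forecaster also reasoned that a strong release of energy should place the saddle point early on the path.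

Now we go to the board and draw what we have. Let us fix the names: partner A is `[CH:4]#[N+:9][NH-:3]`, which bears N3, C4 and N9, and partner B is `C[C:5]#[C:2]OC`, which bears C2 and C5. As drawn, `[CH:4]#[N+:9][NH-:3].CO[C:2]#[C:5]C>>CO[c:2]1[cH:4][n:9][nH:3][c:5]1C` closes a ring of five atoms in the product `CO[c:2]1[cH:4][n:9][nH:3][c:5]1C`. C4-C2 forms and N3-C5 forms, and the methoxy group stays on C2 while the methyl group stays on C5.

We start with the geometry of the saddle point, where the reacting atoms make a ring of five. The carbon-carbon contact comes out as C4-C2 measuring 2.23 Å at the transition state, and on that distance the forecast of 2.20 Å for C4-C2 was 0.03 Å too short, which counts as a hit. For scale, the finished ring has C4-C2 measuring 1.42 Å at the product end of the path. We turn to the other contact, and the optimised structure has N3-C5 measuring 2.61 Å at the transition state. The forecast of 2.35 Å for N3-C5 was 0.26 Å too short. In the ring it ends as N3-C5 measuring 1.37 Å at the product end of the path.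

How far have the bonds come at that point? A word on bookkeeping before we answer: charges are IAO charges and bond orders are Wiberg bond orders in the IAO basis, at B3LYP-D3(BJ)/def2-SVP. In those terms C4-C2 has made 18% of its change in bond order at the transition state, and N3-C5 has made 13% of its change in bond order. We also note that on average the two forming bonds stand at 15% of their change in bond order. As for where the saddle point lies on the path, the blind forecast that the transition state would be early holds: the saddle point is early.

That leaves the energies, and we need a convention for them: what follows is electronic energy at M06-2X/def2-TZVP on geometries from B3LYP-D3(BJ)/def2-SVP in the gas phase wherever nothing else is named, with each barrier counted from the complex of the two partners. For the whole step the calculation gives a -106.6 kcal/mol reaction energy in electronic energy between the minima at the two ends of the path at M06-2X/def2-TZVP//B3LYP-D3(BJ)/def2-SVP in the gas phase. How high is the climb to the saddle point? We find a 16.0 kcal/mol barrier in electronic energy above the complex of the two partners at M06-2X/def2-TZVP//B3LYP-D3(BJ)/def2-SVP in the gas phase. Against that value, the blind forecast of 14.0 kcal/mol for the barrier in electronic energy above the complex of the two partners at M06-2X/def2-TZVP//B3LYP-D3(BJ)/def2-SVP in the gas phase was 2.0 kcal/mol too low, which counts as a hit.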